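I begin with the drawing: `c1(nc(ccc1)/[CH:3]=[CH:7]/[C:6](=O)/C=C/C=C/c1cccc(C)n1)C.C[S-:9]>>c1c(C)nc(/C=C/C=C/[C:6]([O-])=[CH:7]\[C@H:3](c2nc(ccc2)C)[S:9]C)cc1`.

The left side holds two partners. The substrate is a long chain with a methylpyridine ring at each end. C6 carries the carbonyl oxygen. C7 and C3 share a double bond, and C3 bears one of the rings. On the other side of C6, a diene arm runs to the second ring. The methanethiolate is a small anion with its negative charge on S9. On the right, S9 is bonded to C3. The new C3-S9 bond forms. C7-C3 drops to a single bond. C6-C7 rises to a double bond. The oxygen on C6 is now singly bonded and bears the negative charge.

The drawing shows a conjugate addition of a thiolate to an unsaturated carbonyl compound.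

Now the forecast. The forecaster was shown the drawings, the bonds that change, the method and what was asked, but no number. It reasoned that the bare thiolate would be a high-energy anion in the gas phase. It thought the acceptor was large, polarizable and electron-poor. The forecaster judged that the charge in the product would spread over the enolate oxygen and, mistakenly, into the dienyl chain; that chain is cross-conjugated at C6, and the oxygen shares the charge with C7 instead. The forecaster argued that the step should be clearly exothermic. It inferred an early transition state. It expected some ion-dipole attraction between the partners to be given up as sulfur moved onto C3. It thought the pyridyl group would cost some conjugation as C3 pyramidalized. It argued that these costs would leave a barrier to climb. The forecaster reasoned that an early transition state and a large sulfur atom would keep C3-S9 long, beyond a normal carbon-sulfur single bond.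

Now I need an energy. Numbers mean gas-phase electronic energy, counted from the two partners' complex. A neural network potential named OrbMol v2 gave both energies and geometries. The potential approximates ωB97M-V/def2-TZVPD. Geometries and energies both carry a correction from a small network taught on related steps at the potential's target DFT level.

The calculation finds an activation barrier of 6.2 kcal/mol. The blind forecast of 4.0 kcal/mol for the barrier proved 2.2 kcal/mol too low. One arrangement and conformer of the partners was followed, and a lower one may exist.

For the two sides of the step, I write down an energy of reaction of 0.4 kcal/mol from one end of the path to the other. At this level, and counted from the complex, the guess of a clearly exothermic step did not hold. For scale, I note a C3-S9 distance of 1.89 Å at the path's product end.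

Now the bonds. GFN2-xTB provided both the charges and the Wiberg bond orders. I read C3-S9 with a bond order of 0.25 in the transition state, with C7-C3 with a bond order of 1.55 and C6-C7 with a bond order of 1.17. The same structure shows C3-S9 of length 2.60 Å at the saddle. The forecast of 2.50 Å for C3-S9 was 0.10 Å too short. The saddle point lies below the separated partners.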